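The forecaster could see two drawings and a list of bonds, and nothing else: no geometry, no energy, no bond order. The starting material is `NN[C:3](CN[N:2]=[CH2:1])=[CH2:4]`, an open chain. At one end sits a methylene imine, C1 doubly bonded to N2, with H1 as one of the hydrogens on C1. At the other end sits an alkene, C3 doubly bonded to the terminal methylene C4, and C3 also carries a hydrazine group. The product is `[H]/[C-:1]=[N+:2]1\NC[C:3]1(NN)[CH3:4]`. In it H1 has moved to C4, which has become a methyl group, and N2 is bonded to C3, so a four-membered ring has closed. As drawn, N2 bears a positive formal charge and C1, now with one hydrogen, a negative one. Reading the two drawings side by side, C1-H1 breaks, C4-H1 forms and C3-N2 forms, while C3-C4 drops to a single bond.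

The forecaster reasoned that all of this would happen in a single event and would cost a great deal. It argued that H1 comes off an imine carbon and not off an allylic position, so that the transfer could not borrow the help an ordinary ene-type shift enjoys. The forecaster pictured the electrons left on C1 as a localized carbanion beside a positively charged nitrogen. It thought that the small ring and the separation of charge would both add to the price. The forecaster judged that the lone pairs on the hydrazine group and on the nitrogen next to N2 would give some relief, but that this would not make up for the rest. From a product expected to lie well above the reactant, it inferred that the transition state should look like the product. On the geometry, the forecaster expected C1-H1 to be stretched past the midpoint of the transfer. It also expected C3-N2 to be already quite short, with the ring largely made.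

Now to the optimised saddle point, starting with the hydrogen in flight. There the calculation has C1-H1 at 1.57 Å at the transition state, set against C1-H1 at 1.09 Å at the reactant end of the path. On this distance, the blind forecast of 1.48 Å for C1-H1 at the transition state came out 0.09 Å too short, which counts as a hit. The receiving carbon holds H1 with C4-H1 at 1.29 Å. The ring-closing contact is the next thing to look at: the structure shows C3-N2 at 2.40 Å, while the finished ring has C3-N2 at 1.53 Å at the product end of the path. The blind forecast of 1.72 Å for C3-N2 at the transition state came out 0.68 Å too short.

Distances alone do not say how far each bond has come, and for that a convention is needed: by bond order is meant the Wiberg bond order in the IAO basis, by charge the IAO charge, at B3LYP-D3(BJ)/def2-SVP. For the hydrogen's two partners, C1-H1 has made 62% of its change in bond order at the transition state, and C4-H1 has made 60% of its change in bond order. For the ring bond, C3-N2 has made 10% of its change in bond order. The vibration that carries the molecule over the top has a single imaginary frequency of 907i cm-1, and in it C3-N2 makes up 0% of the stretching of the three forming and breaking bonds in the imaginary mode. Over the whole set, the three forming and breaking bonds have made 44% of their change in bond order on average at the transition state. Regarding where the saddle point stands between the two ends, the blind forecast that the transition state would be late does not hold: this is a central transition state.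

That leaves the cost. A word on the bookkeeping: what follows is electronic energy at M06-2X/def2-TZVP on geometries from B3LYP-D3(BJ)/def2-SVP in the gas phase wherever nothing else is named, with each barrier counted from the minimum at the reactant end of the path. The product end comes with a 33.5 kcal/mol reaction energy in electronic energy between the minima at the two ends of the path at M06-2X/def2-TZVP//B3LYP-D3(BJ)/def2-SVP in the gas phase. The climb itself is computed as a 77.9 kcal/mol barrier in electronic energy above the minimum at the reactant end of the path at M06-2X/def2-TZVP//B3LYP-D3(BJ)/def2-SVP in the gas phase. Against that figure, the blind forecast of 62.0 kcal/mol for the barrier in electronic energy above the minimum at the reactant end of the path at M06-2X/def2-TZVP//B3LYP-D3(BJ)/def2-SVP in the gas phase came out 15.9 kcal/mol too low.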